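`C/[C:9](=C/N)[CH:7](O)[C-:8]=[NH2+:5]`

The bonds at stake are C8-C9 and C9-C7, in this reaction: `C/[C:9](=C/N)[CH:7](O)[C-:8]=[NH2+:5]>>C[C:9](=C/N)/[C:8]([NH2:5])=[CH:7]/O`. A carbon-carbon bond forms, a carbon-carbon bond breaks, a carbon-carbon single bond becomes a double bond and a carbon-nitrogen double bond becomes a single bond: this step and the other members of its class, steps that start from one molecule, taken from a public data set and computed anew, share this pattern of bonds. Membership goes by the changing bonds and by which of them share an atom, not by what else the molecule bears; the largest member has 9 non-hydrogen atoms.

The reactant is an open chain with no net charge. C9 bears a methyl group, a double bond to a carbon that carries an amino group, and a single bond to C7. C7 bears one hydrogen and a hydroxyl group, and a single bond joins it to C8. C8 has just two neighbours, C7 and N5. It carries a formal minus charge, and N5, with its two hydrogens, carries a formal plus charge across the C8-N5 double bond. C8-C9 forms and C9-C7 breaks, which hands C9 and everything on it from C7 over to C8. C8-N5 drops to a single bond, and C8-C7 rises to a double bond. At the saddle point, C7, C8 and C9 form a ring of three, with N5 outside it. The product has no formal charges: C8 now bears C9, an amino group with N5 at its centre, and the double bond to C7, while C7 bears the hydroxyl group, one hydrogen and that double bond.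

One level throughout, B3LYP-D3(BJ)/def2-SVP, gas phase, geometries and harmonic frequencies included; in this class one molecule passes through the saddle point; each barrier is taken from the minimum at the reactant end of the path. A barrier with zero-point energy is the electronic barrier plus the change in the energy that vibrations retain at absolute zero. This step's barrier is 22.4 kcal/mol in electronic energy and 21.0 kcal/mol with zero-point energy: a correction of -1.4 kcal/mol. -1.7 kcal/mol is the median correction over 114 of the class's steps, and -2.2 kcal/mol to -1.3 kcal/mol holds four in five of them; the step told here lies inside that range. On a further step of the class take 1.7 kcal/mol off the electronic barrier and keep a margin of 0.5 kcal/mol: that held in at least four of five counted steps. Applied here the rule yields 20.7 kcal/mol, the calculation 21.0 kcal/mol; that leaves 0.3 kcal/mol, which is inside the margin.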